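`CCC/[C:5](C)=[S+:3]/[O-:6].C[C:9]#[C:2]Br>>CCC[C@:5]1(C)[S:3][O:6][C:2](Br)=[C:9]1C`

`C/[C:5](c1c(F)c(F)c(F)c(F)c1F)=[S+:3]\[O-:6].C[C:9]#[C:2]Br>>C[C@@:5]1(c2c(F)c(F)c(F)c(F)c2F)[S:3][O:6][C:2](Br)=[C:9]1C`

The two reactions shown share their class: either one, taken from left to right as drawn, is a 1,3-dipolar cycloaddition of a sulfine (a thiocarbonyl oxide) to an alkyne.

Notes for later. The same in the propyl member and the pentafluorophenyl member: the bromoalkyne, with C9 triple-bonded to C2, a methyl group on C9 and the bromine on C2, and also the methyl group on C5 of the sulfine. Each left-hand side holds two separate molecules, the sulfine and the bromoalkyne. In the sulfine, C5 is double-bonded to S3, and S3 carries O6; S3 has a formal plus charge and O6 a formal minus charge. Each right-hand side holds one neutral molecule, with a five-membered ring running C5, S3, O6, C2, C9 and back to C5.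

Two bonds form, the same two in both members: C5-C9 and O6-C2. No bond between the labelled atoms is gone outright. C5-S3 drops to a single bond. C9-C2 is a triple bond on the left and a double bond in the ring on the right. The two formal charges are gone on the right.

One group is changed: a propyl group in the propyl member, a pentafluorophenyl group in the pentafluorophenyl member. On the left it stands directly on C5, an atom whose bonds change, next to S3. On the right it stands on that same atom, now a ring carbon bonded to S3 and C9.

Two reaction energies within 1.0 kcal/mol of each other are too close to call; otherwise the more negative one is named as the lower; gas phase and electronic energy are common to the four reaction energies; for both members the reaction energy is taken between the separate, relaxed molecules of the two sides, right-hand side less left-hand side; structures are not part of the comparison: reactants and products are those optimised at B3LYP-D3(BJ)/def2-SVP for both levels.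

At B3LYP/def2-SVP the reaction energy of the propyl member is -51.4 kcal/mol and that of the pentafluorophenyl member -47.3 kcal/mol: a difference of 4.1 kcal/mol, and the propyl member lies lower.

At B3LYP-D3(BJ)/def2-SVP, -60.9 kcal/mol is computed as the reaction energy of the propyl member, -58.0 kcal/mol as that of the pentafluorophenyl member: a difference of 2.9 kcal/mol, and the propyl member lies lower.

The difference, the pentafluorophenyl member's reaction energy less the propyl member's, is itself a reaction energy: that of a formal exchange, the pentafluorophenyl member's reaction run forwards and the propyl member's run backwards.

Between B3LYP/def2-SVP and B3LYP-D3(BJ)/def2-SVP the shifts in reaction energy are -9.5 kcal/mol for the propyl member, -10.7 kcal/mol for the pentafluorophenyl member; with its sign, the difference is +4.1 kcal/mol before and +2.9 kcal/mol after the change, 1.2 kcal/mol apart.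

Within the class (566 counted pairs from 461 reactions), the median sizes are 8.4 kcal/mol for the shift of a reaction energy and 0.7 kcal/mol for the change of a difference; in eight pairs out of ten the change stays at 1.3 kcal/mol or less; of 429 pairs with a lower member at B3LYP/def2-SVP, that member is still the lower at B3LYP-D3(BJ)/def2-SVP in 390, the other one in 1, and the call is too close in 38; this pair was itself counted.

Looking ahead to the next pair of this class, take the difference at B3LYP-D3(BJ)/def2-SVP to be its value at B3LYP/def2-SVP: within 1.3 kcal/mol of that value eight times out of ten; the lower member stays the lower in 390 of 429 pairs that can be ranked; one reaction energy alone shifts by 8.4 kcal/mol in the median, at least double the 0.7 kcal/mol of a difference; agreement between the two settings is counted; the accuracy of either level is a separate matter.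

This pair: a change of 1.2 kcal/mol in the difference, within the 1.3 kcal/mol that covers eight pairs in ten; the propyl member stays the lower member, at B3LYP/def2-SVP and at B3LYP-D3(BJ)/def2-SVP.

How often such an estimate holds was counted on some computed cases of the class; for further cases it may hold less often.

The def2-SVP basis is too small for the bonds of oxidised sulfur. The reaction energies are better taken from ωB97M-V/def2-TZVP, which on the same geometries gives -51.1 kcal/mol for the propyl member and -49.4 kcal/mol for the pentafluorophenyl member.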